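A: Start with what is drawn. In both `[CH2:1]=[CH:3][CH2:7][O:2][c:12]1[cH:4][cH:9][c:6](S(C)(=O)=O)[cH:11][cH:5]1` and `[CH2:1]=[CH:3][CH2:7][O:2][c:12]1[cH:4][cH:9][c:6](O)[cH:11][cH:5]1` an allyl chain hangs on O2, and O2 sits on the ring carbon C12. C7 is the methylene on O2, C3 the middle carbon of the chain and C1 its alkene end. C4 and C5 flank C12. The one group that differs stands on C6, across the ring from C12: methylsulfonyl in one member, hydroxy in the other.

B: Does that group sit on an atom that gains or loses a bond?

A: It does not. C4-C1 forms and O2-C7 breaks, and C6 takes part in neither. C9 stands between C6 and C4. The transition state is a chair in which six atoms form a ring: O2, C7, C3, C1, C4 and C12. C6 lies outside that ring.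

B: And what becomes of the ring as drawn?

A: In the products C12-O2 is a double bond, and C9-C6 is one as well. The varied group ends up on an alkene carbon, in a ring that carries a ketone at C12.

B: What would one expect of the group from the structures alone?

A: The forecaster reasoned that a hydroxy group on C6 would push its lone pair into the forming dienone. It reasoned, mistakenly, that the same group would also enrich C4 on the way to bonding with C1; C4 is meta to the hydroxy group, whose lone pair enriches the ortho and para carbons instead. The forecaster expected the methylsulfonyl group to drain density from C4 and to compete with the emerging carbonyl. The forecaster concluded that the hydroxy member would have the lower barrier, and it judged how wide the gap would be. What follows is electronic energy at ωB97M-V/def2-TZVP on geometries from B3LYP-D3(BJ)/def2-SVP in the gas phase wherever nothing else is named, with each barrier counted from the reactant at its lowest located minimum. On the direction of the effect, the blind forecast that the hydroxy member would have the lower barrier holds: the barrier in electronic energy above the reactant at its lowest located minimum at ωB97M-V/def2-TZVP//B3LYP-D3(BJ)/def2-SVP in the gas phase for the methylsulfonyl member, 40.7 kcal/mol, is higher than that for the hydroxy member, 39.0 kcal/mol. As to the size of the gap, the blind forecast of 1.5 kcal/mol for the gap by which the hydroxy member would lie below the other, both barriers taken in electronic energy above the reactant at its lowest located minimum at ωB97M-V/def2-TZVP//B3LYP-D3(BJ)/def2-SVP in the gas phase, came out 0.2 kcal/mol too small, which counts as a hit.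

B: Said from one member to the other?

A: In the calculation, the barrier in electronic energy above the reactant at its lowest located minimum at ωB97M-V/def2-TZVP//B3LYP-D3(BJ)/def2-SVP in the gas phase of the hydroxy member lies 1.7 kcal/mol below that of the methylsulfonyl member.

B: Now each transition state. Take O2-C7 and C4-C1 in turn, the bond that breaks and the bond that forms.

A: The bond orders are of Wiberg's kind, in the IAO basis, at B3LYP-D3(BJ)/def2-SVP. O2-C7 is further along than C4-C1 at the transition state of the methylsulfonyl member, and at the transition state of the hydroxy member, O2-C7 is further along than C4-C1.

B: That is each member on its own. Set side by side?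

A: The two members are about the same in the mean share of their change in bond order that the two forming and breaking bonds have made, the share of its change in bond order that C4-C1 has made, the share of its change in bond order that O2-C7 has made and the synchronicity, all at the transition state.

B: Where on the path does the saddle point stand?

A: The transition state is central in both members.

B: And where does the step end?

A: It ends at `[CH2:7]=[CH:3][CH2:1][C@H:4]1[CH:9]=[C:6](S(C)(=O)=O)[CH:11]=[CH:5][C:12]1=[O:2]` and `[CH2:7]=[CH:3][CH2:1][C@H:4]1[CH:9]=[C:6](O)[CH:11]=[CH:5][C:12]1=[O:2]`, with the chain now on C4 through C1 and with C7 as its alkene end. For these two ends, the reaction energy in electronic energy between the separate, relaxed molecules of the two sides at ωB97M-V/def2-TZVP//B3LYP-D3(BJ)/def2-SVP in the gas phase for the methylsulfonyl member, 10.7 kcal/mol, is higher than that for the hydroxy member, 8.0 kcal/mol.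

B: What do the barriers look like at the level of the geometries?

A: There, the barrier in electronic energy above the reactant at its lowest located minimum at B3LYP-D3(BJ)/def2-SVP in the gas phase for the hydroxy member, 32.7 kcal/mol, is lower than that for the methylsulfonyl member, 34.9 kcal/mol.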